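`C=[CH:6][NH2:4].N/[CH:5]=[CH:9]\O`

Bonds to make: C9-C6 and C5-N4. Bond to break: N4-C6. C9-C5 drops to a single bond, all in the same step.

Reading the structures: in `C=[CH:6][NH2:4]`, N4 is bonded to C6, and C6 carries a methylene end through its double bond. In `N/[CH:5]=[CH:9]\O`, C5 holds an amino group, C9 holds a hydroxyl group, and the two carbons share a double bond. So the nitrogen N4 moves from C6 to C5, and C6 attaches to C9. That gives `C=[CH:6][C@H:9](O)[CH:5](N)[NH2:4]`, where C5 has two amino groups and C9 has the hydroxyl and a vinyl group.

The saddle point and the minima on both sides were optimised at B3LYP-D3(BJ)/def2-SVP, and the reacting atoms form a ring of four atoms at the saddle point. The other levels are single points on those structures.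

Open questions: how high is this saddle point at the geometry's own level, what do the other two levels give for it, and how far apart are the numbers?

Unless something else is named, an energy here is an electronic energy at B3LYP-D3(BJ)/def2-SVP in the gas phase, and a barrier is counted from the separated molecules. For this four-atom saddle point, the calculation has a barrier in electronic energy above the separated molecules at B3LYP-D3(BJ)/def2-SVP in the gas phase that comes to 58.6 kcal/mol.

Now the single points. Keeping the basis set, the step has a barrier in electronic energy above the separated molecules at B3LYP/def2-SVP//B3LYP-D3(BJ)/def2-SVP in the gas phase that comes to 63.7 kcal/mol.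

Next is the level that changes functional and basis set at once, with a barrier in electronic energy above the separated molecules at M06-2X/def2-TZVP//B3LYP-D3(BJ)/def2-SVP in the gas phase that comes to 62.8 kcal/mol.

Then the shifts against the geometry's own level, in the same order. For the first single point, going from B3LYP-D3(BJ)/def2-SVP to B3LYP/def2-SVP//B3LYP-D3(BJ)/def2-SVP, in electronic energy in the gas phase, raises the barrier, counted from the separated molecules, by 5.2 kcal/mol.

For the second, going from B3LYP-D3(BJ)/def2-SVP to M06-2X/def2-TZVP//B3LYP-D3(BJ)/def2-SVP, in electronic energy in the gas phase, raises the barrier, counted from the separated molecules, by 4.2 kcal/mol.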